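In `FC(F)C[C:8](CC(F)F)=[O+:3][O-:6].C[OH:7]>>C[O:7][C:8](CC(F)F)(CC(F)F)[O:3][OH:6]`, you have two bonds to make, C8-O7 and O6-H7, and one to break, O7-H7. The step drawn here, read from left to right, is an addition of the O-H bond of a single water or alcohol molecule across a carbonyl oxide, computed in the gas phase. What are you looking at on the left? You have the carbonyl oxide `[O-:6][O+:3]=[C:8](CC(F)F)CC(F)F`: C8 is doubly bonded to O3, O3 bears the formal positive charge, and the terminal O6 bears the formal negative charge. What else sits on C8? Two identical side chains, each a methylene group attached to C8 and ending in a carbon with two fluorine atoms. Its partner is methanol, `C[OH:7]`, whose O7 carries a methyl group and H7. And on the right? You find one neutral molecule, `C[O:7][C:8](CC(F)F)(CC(F)F)[O:3][OH:6]`. Its C8 has four single bonds: to O7, to O3 and to the two side chains. H7 passes from O7 to O6, giving a hydroperoxy group on C8, with O3 joined to O6 and O6 capped by H7. O7 is now the oxygen of a methoxy group. C8-O3 drops to a single bond, and both formal charges are gone.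

Reaction energies are differences between the separate, relaxed molecules of the two sides; the energies are electronic, in the gas phase; one set of geometries, optimised at B3LYP-D3(BJ)/def2-SVP, serves both levels. This step's reaction energy is -46.4 kcal/mol at B3LYP-D3(BJ)/def2-SVP and -37.6 kcal/mol at B3LYP-D3(BJ)/def2-TZVP; that is a shift of +8.8 kcal/mol. Among the 95 steps counted for this class, the shift has a median of +8.8 kcal/mol, eight of ten from +6.6 kcal/mol to +10.3 kcal/mol; this step is among those counted and lies inside that span. As to a further step of the class, the class's rule gives that step's reaction energy at B3LYP-D3(BJ)/def2-TZVP as the one at B3LYP-D3(BJ)/def2-SVP plus 8.8 kcal/mol, give or take 2.2 kcal/mol (how far that span reaches from its median); the margin tells how well the one level can stand in for the other in this class, not how accurate either is. Worked on this step, -46.4 kcal/mol plus 8.8 kcal/mol makes -37.6 kcal/mol: the value at B3LYP-D3(BJ)/def2-TZVP, to the tenth. B3LYP-D3(BJ)/def2-TZVP puts this step's reaction energy too high: on the same geometries ωB97M-V/def2-TZVP gives -45.7 kcal/mol.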